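In `CC(=O)c1ccc(/[N:7]=[CH:4]/[C:6](C(F)(F)F)=[N+:5]=[N-:3])cc1>>CC(=O)c1ccc(-[n:7]2[cH:4][c:6](C(F)(F)F)[n:5][n:3]2)cc1` the one bond that has to be made is N7-N3, and the drawing marks none that has to be broken. Check that against the atoms, one by one. N7 carries the six-membered carbon ring with its acetyl group, and a double bond joins N7 to C4. C4 bears one hydrogen and is tied by a single bond to C6. C6 bears the trifluoromethyl group and a double bond to N5, and a second double bond joins N5 to N3. The formal charges are plus on N5 and minus on N3. N7 and N3 stand at the two ends of that chain, so a bond between them closes a ring. The triazole drawn on the right is a five-membered ring with three nitrogens and two carbons. C4 keeps its hydrogen there, C6 keeps the trifluoromethyl group, and N7 keeps the carbon ring. The drawing changes no bond inside the acetyl group or the trifluoromethyl group.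

The step drawn here, read from left to right, is a ring closure of an alpha-diazoimine to a 1,2,3-triazole.

Energies and distances have to come from the calculation, and each one is taken here only with its terms stated. The level is B3LYP-D3(BJ)/def2-SVP in the gas phase, the energies are given in electronic energy and a barrier is counted from the minimum at the reactant end of the path, unless something else is named. By bond order is meant the Wiberg bond order in the IAO basis, by charge the IAO charge. Along the path the bonds change in one stage.

N3 and N7 are the atoms to keep an eye on. How far apart do they stand at the opening of the stretch, and at what energy? 1% into the stretch of the path in which the bonds change, the electronic energy at B3LYP-D3(BJ)/def2-SVP in the gas phase stands at 4.8 kcal/mol above the minimum at the reactant end of the path; N7-N3 is 2.65 Å long (bond order 0.12). Where, then, does the transition state lie? The transition state comes at 28% of the stretch of the path in which the bonds change. How high is it? The calculation finds a barrier that comes to 6.0 kcal/mol above the minimum at the reactant end of the path, in electronic energy at B3LYP-D3(BJ)/def2-SVP in the gas phase. A second calculation on the same structures gives a barrier that comes to 8.5 kcal/mol above the minimum at the reactant end of the path, in electronic energy at ωB97M-V/def2-TZVP//B3LYP-D3(BJ)/def2-SVP in the gas phase. How far has N7-N3 come at that point, by its bond order? Early or late is judged here by the bond order: the forming bond has come 19% of its way at the transition state (early under 40%, late over 60%), which makes it early; the place on the way, in per cent of the stretch, is a second measure.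

What do N3 and N7 show at the middle of the stretch? 50% into the stretch of the path in which the bonds change, the electronic energy at B3LYP-D3(BJ)/def2-SVP in the gas phase stands at 5.0 kcal/mol above the minimum at the reactant end of the path; N7-N3 is 2.07 Å long (bond order 0.47). The point at 50% of that stretch is not the path's end: its energy stands 24.2 kcal/mol above the minimum at the product end of the path. The step carries a reaction energy that comes to -19.2 kcal/mol between the minima at the two ends of the path, in electronic energy at B3LYP-D3(BJ)/def2-SVP in the gas phase. At what point is N7-N3 half changed? N7-N3 is half changed at 64% of the stretch of the path in which the bonds change.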